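The ring of atoms in which the bonds change belongs to the saddle point of this step, and the search for it starts from the structures: `C/[CH:4]=[C:2](\N)O[CH:7]=[O:6]>>C[C@@H:4]1[O:6][C@H:7]2O[C@:2]21N`. In this step, as in every member of its class, a carbon-carbon bond forms, a carbon-oxygen bond forms, a carbon-carbon double bond becomes a single bond and a carbon-oxygen double bond becomes a single bond; the members are steps that start from one molecule, all from a public data set and recomputed here. The class takes in which changing bonds share an atom and leaves out all else in a structure; in size the members go up to 9 non-hydrogen atoms. At the saddle point the reacting atoms C2, C7, O6 and C4 form a ring of four atoms. The reactant is one open-chain molecule, a formate ester of an enol. C4 carries a methyl group and one hydrogen and is double-bonded to C2. C2 carries an amino group and an oxygen atom, and that oxygen links it to C7, the formyl carbon, which carries one hydrogen and is double-bonded to O6. C4 and O6 lie at opposite ends of the chain C4, C2, linking oxygen, C7, O6. The C2-C7 bond forms and the C4-O6 bond forms, while C2-C4 drops to a single bond and C7-O6 drops to a single bond. The product has two new rings sharing the C2-C7 bond: a three-membered ring of C2, C7 and the linking oxygen, and a four-membered ring of C2, C4, O6 and C7. In it C2 bears the amino group, C4 the methyl group and a hydrogen, and C7 a hydrogen. The product is drawn with a defined configuration at C2, C4 and C7. One level throughout, B3LYP-D3(BJ)/def2-SVP, gas phase, geometries and harmonic frequencies included; in this class one molecule passes through the saddle point; each barrier is taken from the minimum at the reactant end of the path. Zero-point energy is what a molecule's vibrations keep at absolute zero; a barrier takes in its change from starting point to saddle point. In electronic energy the barrier is 82.9 kcal/mol, with zero-point energy 81.0 kcal/mol: this step's correction comes to -1.9 kcal/mol. The class is counted over 107 steps: their median correction is -1.6 kcal/mol, and four in five of them fall between -2.5 kcal/mol and -1.0 kcal/mol; the step told here lies inside that range. With 1.6 kcal/mol taken off, the electronic barrier met the barrier with zero-point energy within 0.9 kcal/mol in at least four of five counted steps; the same serves for a further step of the class. What the median correction gives here, 81.3 kcal/mol, misses the computed 81.0 kcal/mol by 0.3 kcal/mol: inside the margin.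

How often such an estimate holds was counted on some computed cases of the class; for further cases it may hold less often.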